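`[OH:1][C@@H]1[C@@H](OC([C@@H]1OC)=O)[C@H](O)/C=C/C(C)C.[n+:9]1(ccc(N(C)C)cc1)[C:4](=O)C.C(C)(C)C([O-:7])=O`

How high is the barrier in this step, and how long are O1-C4 and C4-N9 at its transition state: `[OH:1][C@@H]1[C@@H](OC([C@@H]1OC)=O)[C@H](O)/C=C/C(C)C.[n+:9]1(ccc(N(C)C)cc1)[C:4](=O)C.C(C)(C)C([O-:7])=O>>C(C)(/C=C/[C@H]([C@@H]1OC(=O)[C@@H]([C@@H]1[O:1][C:4](=O)C)OC)O)C.C(C(=O)[OH:7])(C)C.CN(C)c1cc[n:9]cc1`?

The forecaster reasoned that this would be one concerted but asynchronous event with no stable tetrahedral intermediate. The forecaster was shown the structures, the changing bonds, the method and the questions, but no number. It reasoned that the pyridine would be an excellent leaving group once negative charge built on the carbonyl oxygen.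

For the barrier, the forecaster expected the reactants in the gas phase to form a tightly bound ion pair. It reasoned that such a deep well would raise the barrier because the carboxylate would have to give up part of its charge stabilisation. It also reasoned that the neutralising of the charges and a highly activated acetyl carbon would help the step. The forecaster expected the carboxylate to make O1 strongly alkoxide-like as H1 moved. It thought the amino group would make the acetyl group somewhat less electrophilic. It thought the methoxy group and the lactone would slightly reduce the nucleophilicity of O1. The forecaster concluded with a single figure for the barrier.

At the transition state the forecaster pictured C4 as nearly tetrahedral. It expected C4-N9 to be clearly stretched. It expected O1-C4 to be of similar extent and longer than a finished ester single bond. The forecaster reasoned that O1 would be a strong donor with H1 largely moved to O7, pushing N9 out as the new bond formed.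

The drawing shows an acyl transfer from an acyl pyridinium ion to an alcohol, with a carboxylate taking the proton.

Both energies and geometries were produced by OrbMol v2 (a neural network potential). The potential was trained to match ωB97M-V/def2-TZVPD. A small network taught on like steps at the potential's target DFT level adjusted the electronic energies and left the geometries unchanged.

Gas-phase electronic energy is meant, measured from the reactant-side minimum; in that minimum the molecules lie together as one complex.

Now the energies. The computation returns an energy of reaction of -18.9 kcal/mol from one end of the path to the other, where the products remain together as one complex. The step itself has an activation barrier of 7.0 kcal/mol; the blind guess of 12.0 kcal/mol for the barrier lies 5.0 kcal/mol over the calculated value. One arrangement and conformer of the partners was followed, and a lower one is not ruled out.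

Next comes the geometry. The Wiberg bond orders come from GFN2-xTB. On the oxygen side, the product has an O1-C4 length of 1.36 Å at the path's end. The computed saddle point shows O1-C4 at 2.09 Å in the transition structure, and the forecast of 1.70 Å for O1-C4 is 0.39 Å shorter than the calculated value. Beside that length stands a bond order of 0.24 for O1-C4.

Now the proton. The saddle point shows O1-H1 of length 1.33 Å at the transition state and H1-O7 measuring 1.10 Å at the saddle point. With these come a bond order of 0.25 for O1-H1 and a bond order of 0.57 for H1-O7.

On the nitrogen side, the reactant has C4-N9 measuring 1.46 Å at the reactant end of the path. The saddle point has a bond order of 0.86 for C4-N9 at the transition state and C4-N9 measuring 1.50 Å in the transition structure, and the guess of 1.75 Å for C4-N9 is 0.25 Å longer than the calculated value. Zero-point energy is not part of the electronic energies, and a hydrogen moves in this step. The drawing leaves out a hydrogen bond from the former H1 to a bridging oxygen, present at the end. At the end of this path the pyridine has left the carbon; a shallow tetrahedral adduct on the way is not ruled out at the reference level.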